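A: The forecaster saw the structures, the bonds that change, the level and the medium. It saw no number from the calculation. The step as drawn is `c1c(-c2ccc(C(NO)=O)cc2)[cH:8][cH:9][c:5](OCC)c1-c1[nH]c(=O)c2n(C)nc(CCC)c2n1.[CH3:1]>>C1(c2nc3c(c([nH]2)=O)n(nc3CCC)C)[C:5]([C@@H:9]([CH3:1])[CH:8]=C(c2ccc(cc2)C(NO)=O)C=1)OCC`.

B: What kind of step is that?

A: In kind, the step is an attack of a small carbon radical at a ring carbon of a six-membered aromatic ring.

B: Which atoms matter?

A: In the substrate, C9 is a ring carbon carrying a hydrogen, and its neighbour C5 carries the ethoxy group. The methyl carbon is C1, and the new bond C9-C1 forms. In the drawn product, C9 holds both the hydrogen and the methyl group. C8-C9 and C9-C5 each drop to a single bond.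

B: Where did the forecaster look for the cost?

A: The forecaster reasoned that the ring must give up its aromatic stabilisation. It expected the new sigma bond to pay part of that back early.

B: Did it see any help from the substituents?

A: It expected the unpaired electron of the adduct to spread over C5, C8 and the ring carbon para to C9. The forecaster thought the oxygen lone pair could give some stabilisation at C5.

B: And polar effects?

A: The forecaster judged the methyl radical to be close to neutral. It expected the ethoxy group to have little polar effect on the barrier.

B: So what height would that suggest?

A: The forecaster concluded that the barrier should lie close to that for methyl addition to plain benzene. It expected a slightly lower value from the spin stabilisation and from dispersion attraction to the large substrate.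

B: And the forming bond?

A: The forecaster expected an exothermic step with an early transition state. It guessed a long forming bond, typical of an early radical addition to an aromatic ring.

B: Now the calculation. What is the setting?

A: Energies are gas-phase electronic energy, counted from the isolated molecules. Both geometries and energies were obtained with a neural network potential named OrbMol v2.

B: How high is the climb?

A: The addition of the methyl radical to C9 comes with a barrier of 8.5 kcal/mol; the blind forecast of 7.5 kcal/mol for the barrier came out 1.0 kcal/mol too low. The path began from a single initial conformer.

B: And the balance between the two sides?

A: The calculation assigns the step a -17.5 kcal/mol reaction energy between the isolated, relaxed molecules of both sides.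

B: What do the ring bonds at C9 look like?

A: The ring bond C9-C5 shows a C9-C5 length of 1.39 Å at the reactant end, a C9-C5 distance of 1.42 Å in the transition structure and a C9-C5 distance of 1.50 Å at the product end of the path. Its partner C8-C9 has C8-C9 measuring 1.39 Å at the start of the path, a C8-C9 distance of 1.41 Å in the transition state and a C8-C9 distance of 1.50 Å in the path's last minimum.

B: And the new bond?

A: The optimised geometry has C9-C1 of length 1.54 Å at the end of the path. The saddle point shows C9-C1 measuring 2.18 Å at the transition state; the guess of 2.28 Å for C9-C1 proved 0.10 Å too long. The potential imitates ωB97M-V/def2-TZVPD. The energy of the separated reactants was raised by four tenths of a kcal/mol, a correction fitted to DFT on similar steps.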